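`O=[C:8]=[CH:7]/[CH:1]=[CH:3]\[CH:9]=[CH:2]\C1OCCO1`

Oxygen sits on C8 through a double bond, and C8 is the ketene carbon that bears it. A dioxolane ring sits on C2, joined through its carbon between the two oxygens. The reaction as drawn is `O=[C:8]=[CH:7]/[CH:1]=[CH:3]\[CH:9]=[CH:2]\C1OCCO1>>O=[C:8]1[CH:7]=[CH:1][CH:3]=[CH:9][C@H:2]1C1OCCO1`.

As drawn, from left to right, this step is a six-electron ring closure of a dienylketene to a cyclohexa-2,4-dienone.

What lies between these two ends of the chain? Four carbons lie there, C7, C1, C3 and C9, in that sequence, and each bears one hydrogen. C8 is doubly bonded to C7, C1 to C3, and C9 to C2. Single bonds join C7 to C1 and C3 to C9. C8 bears no hydrogen, and C2 bears one hydrogen and the dioxolane ring. The chain is open, and the dioxolane is the only ring in the reactant.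

Do the two sides differ in their atoms? They do not: reactant and product are isomers, and a single molecule stands on each side of the arrow.

Which bond is new? C8-C2 forms. It is the one bond that forms in this step, and no bond breaks.

What becomes of the double bonds of the chain? C8-C7 drops to a single bond, C1-C3 drops to a single bond, and C9-C2 drops to a single bond. C7-C1 rises to a double bond, and C3-C9 rises to a double bond.

What of the groups outside the chain? The double bond from C8 to its oxygen is drawn the same on both sides, and so is the dioxolane ring.

What is new in the product? It has a six-membered ring of carbon atoms. C8 is now a ring ketone carbon, and C2 now bears its hydrogen and the dioxolane ring on a stereocentre, drawn with one configuration.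

B3LYP-D3(BJ)/def2-SVP for energies, geometries and harmonic frequencies alike, an ideal gas at 298.15 K and 1 atm; in this class one molecule passes through the saddle point, and barriers count from the minimum at the reactant end of the path.

Added here are the changes in zero-point energy and thermal enthalpy and the entropy term, which is minus the temperature times the change in entropy.

This reaction's barrier: 5.9 kcal/mol in electronic energy, 7.5 kcal/mol in free energy; the correction is +1.6 kcal/mol.

One molecule keeps its translation and nearly all its rotation: the entropy term alone comes to +2.4 kcal/mol.

53 reactions counted for the class: a median correction of +1.0 kcal/mol, four in five between +0.6 kcal/mol and +1.2 kcal/mol; here it lies over that range.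

A margin of 0.4 kcal/mol around the electronic barrier plus 1.0 kcal/mol took in at least four in five of these reactions: keep it for a further reaction.

Here: 5.9 kcal/mol plus 1.0 kcal/mol makes 6.9 kcal/mol, against 7.5 kcal/mol computed: 0.6 kcal/mol apart, outside the margin.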